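Let us begin with what the forecaster could see: the structures, the bonds that change, the level and the medium. You see the reaction just as it did: `C[C:4]([C:7](O)=[C:5](N)N)=[C:3](C)C>>C[C:4]1=[C:7](O)[C:5](N)(N)[C:3]1(C)C`. What it could not see was any number of the calculation.

Read the drawing with me. What is in the open chain? C3 carries two methyl groups and is double-bonded to C4, which carries one methyl group. C4 is joined to C7, which bears a hydroxyl group and is double-bonded to C5, and C5 bears two amino groups. What has to happen? C5-C3 forms, so a ring of four carbons closes: C3, C4, C7 and C5. C7-C5 drops to a single bond, C4-C3 drops to a single bond, and C7-C4 rises to a double bond. No bond breaks.

What did the forecaster make of this? The forecaster reasoned that this was a four-electron electrocyclic ring closure. It thought that the work would lie in twisting the two terminal carbons while the central bond shifted. It reasoned that C5 would turn into a saturated carbon bearing both amino groups, and that this would cut their conjugation with the diene. The forecaster argued that the four-membered ring should add a further cost. The forecaster assumed that the methyl groups would already twist the open chain, and that closing it would pay part of that back. The forecaster guessed that the amino groups would ease the twisting at C5 somewhat, but it judged the lost conjugation and the ring to weigh heavier. The forecaster concluded that the closure should be clearly uphill. It reasoned that so uphill a step should have its transition state on the product side, with the new bond already short. The forecaster guessed one figure for the barrier and one for the length of the new bond, and it expected a late transition state.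

What does the calculation say, then? Is there an intermediate on the way? The path runs in one stage. The frequencies give a single imaginary frequency of 273i cm-1.

Before any energy, you need the ground rules: what follows is electronic energy at M06-2X/def2-TZVP on geometries from B3LYP-D3(BJ)/def2-SVP in the gas phase wherever nothing else is named, with each barrier counted from the minimum at the reactant end of the path. How high is the climb? The ring closure needs a barrier of 41.5 kcal/mol in electronic energy above the minimum at the reactant end of the path at M06-2X/def2-TZVP//B3LYP-D3(BJ)/def2-SVP in the gas phase. The blind forecast of 38.0 kcal/mol for the barrier in electronic energy above the minimum at the reactant end of the path at M06-2X/def2-TZVP//B3LYP-D3(BJ)/def2-SVP in the gas phase was 3.5 kcal/mol too low. And the overall balance? The closure comes with a 6.2 kcal/mol reaction energy in electronic energy between the minima at the two ends of the path at M06-2X/def2-TZVP//B3LYP-D3(BJ)/def2-SVP in the gas phase.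

Now look at the new bond. The optimised structure has C5-C3 measuring 2.28 Å at the transition state. The forecast of 2.12 Å for C5-C3 was 0.16 Å too short. The closed ring then has C5-C3 measuring 1.61 Å at the product end of the path.

How do the atoms and bonds look on the way? One more convention first: charges are IAO charges and bond orders are Wiberg bond orders in the IAO basis, at B3LYP-D3(BJ)/def2-SVP. On one terminus you find 0.19 e on C5 at the reactant end of the path and 0.18 e on C5 at the transition state. On the other you find -0.01 e on C3 at the reactant end of the path and -0.02 e on C3 at the transition state. The new bond shows a bond order of 0.40 for C5-C3, and C5-C3 has covered 42% of the way to its product bond order. The three bonds of the old chain carry a bond order of 1.19 for C7-C5, a bond order of 1.50 for C7-C4 and a bond order of 1.26 for C4-C3. The blind forecast that the transition state would be late does not hold: the transition state is central.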